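Faced with `C=CC[N+:6](=[CH2:9])[O-:4].C1C[CH:2]=[CH:5]O1>>C=CC[N:6]1[CH2:9][C@@H:2]2CCO[C@@H:5]2[O:4]1`, the forecaster reasoned that the ring oxygen beside C5 would donate into the double bond. C2 should then be the nucleophilic end, and C5 should carry partial positive character.

The step drawn here, read from left to right, is a 1,3-dipolar cycloaddition of a nitrone to an alkene.

Partner A is `C=CC[N+:6](=[CH2:9])[O-:4]`, which bears O4, N6 and C9, and partner B is `[CH:2]1=[CH:5]OCC1`, which bears C2 and C5. In partner A, N6 stands between C9 and O4 and bears the allyl group. In partner B, C2 and C5 share the double bond. C9-C2 and O4-C5 form, and a five-membered ring of N6, C9, C2, C5 and O4 closes.

What should the two new bonds look like at the transition state? The forecaster judged C9 to be an electrophilic end, since it carries only hydrogens. It reasoned that the pairing of C2 with C9 would dominate. It expected C9-C2 to be clearly more advanced than O4-C5, and that O4-C5 would close later. The distance at C9-C2 should therefore be clearly shorter than the distance at O4-C5.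

How high should the barrier be? The forecaster reasoned that an unsubstituted C9 and a strongly donating alkene would keep it down. It expected the cyclic alkene to add a little cost.

Where should the saddle point sit on the path? With both forming bonds still long and the reaction strongly exothermic, the forecaster concluded that it would sit on the early side.

Now the optimised structures, beginning with the carbon end of the new ring. The saddle point has C9-C2 measuring 2.17 Å at the transition state. The forecast of 2.15 Å for C9-C2 proved 0.02 Å too short, which counts as a hit.

The oxygen end comes next, and here the same structure has O4-C5 measuring 2.25 Å. The forecast of 2.35 Å for O4-C5 proved 0.10 Å too long, which counts as a hit.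

The finished ring has C9-C2 measuring 1.55 Å at the product end of the path and O4-C5 measuring 1.40 Å.

What do the electrons say about the same structure? One definition comes first: by bond order is meant the Wiberg bond order in the IAO basis, by charge the IAO charge, at B3LYP-D3(BJ)/def2-SVP. The saddle point carries a C9-C2 bond order of 0.39 at the transition state and an O4-C5 bond order of 0.27. The neighbouring bonds show a C9-N6 bond order of 1.37, a C2-C5 bond order of 1.45 and an N6-O4 bond order of 1.20. C9-C2 has covered 40% of the way to its product bond order, and O4-C5 has covered 27% of the way to its product bond order. The two forming bonds have made 33% of their change in bond order on average, and the calculation reports a synchronicity of 0.81 at the transition state. The blind forecast that the transition state would be early holds: the saddle point is early. The path runs in one stage.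

Which orbital pair lies closer, and where does the charge go? The gap from the HOMO of partner A to the LUMO of partner B at B3LYP-D3(BJ)/def2-SVP, 6.9 eV, is larger than the gap from the HOMO of partner B to the LUMO of partner A at B3LYP-D3(BJ)/def2-SVP, 5.1 eV. Partner B has given up 0.08 e of charge at the transition state, and partner A has taken up 0.08 e of charge at the transition state.

That leaves the energies. Unless something else is named, an energy here is an electronic energy at M06-2X/def2-TZVP on geometries from B3LYP-D3(BJ)/def2-SVP in the gas phase and a barrier is counted from the complex of the two partners.

What does it cost to bend the two partners into shape, and what do they pay back? The 13.8 kcal/mol of electronic energy to distort partner A, the 8.1 kcal/mol of electronic energy to distort partner B and the electronic interaction energy of -14.5 kcal/mol between them add up to the barrier of 7.4 kcal/mol in electronic energy above the separated molecules at B3LYP-D3(BJ)/def2-SVP in the gas phase.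

What does a continuum medium do to that climb? At B3LYP-D3(BJ)/def2-SVP, in electronic energy, the SMD (solvation model based on density) continuum model of acetonitrile in place of the gas phase raises the barrier, counted from the separated molecules, by 1.5 kcal/mol.

The whole path, from one minimum to the other, comes to a reaction energy of -33.1 kcal/mol in electronic energy between the minima at the two ends of the path at M06-2X/def2-TZVP//B3LYP-D3(BJ)/def2-SVP in the gas phase.

The last question is the height of the saddle point above the complex, and the calculation gives a barrier of 20.7 kcal/mol in electronic energy above the complex of the two partners at M06-2X/def2-TZVP//B3LYP-D3(BJ)/def2-SVP in the gas phase. The blind forecast of 13.5 kcal/mol for the barrier in electronic energy above the complex of the two partners at M06-2X/def2-TZVP//B3LYP-D3(BJ)/def2-SVP in the gas phase proved 7.2 kcal/mol too low. The path computed for this step runs through the endo saddle point, though the exo one is lower in energy.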